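The bonds that have to be made and broken lie between the labelled atoms of this reaction: `O=C1CC[N+:9](=[CH2:2])[N-:3]1.CCOC(=O)[C:8]#[CH:6]>>CCOC(=O)[C:8]1=[CH:6][CH2:2][N:9]2CCC(=O)[N:3]21`.

As drawn, from left to right, this step is a 1,3-dipolar cycloaddition of an azomethine imine to an alkyne.

C2-C6 and N3-C8 are the two new bonds, and no bond between two atoms is lost outright: C2-N9 drops to a single bond, and C6-C8 drops to a double bond. The left side holds two molecules. The first is a pyrazolidinone, a five-membered ring with a carbonyl group and two adjacent nitrogens. Of these nitrogens, N9 carries the formal positive charge and a double bond to C2, a methylene carbon outside the ring, while N3 carries the formal negative charge and is attached to the carbonyl carbon. The second molecule is ethyl propiolate, a terminal alkyne: C6 bears the one alkyne hydrogen, and C8 bears the ethyl ester group. The drawing pairs the methylene carbon C2 with the hydrogen-bearing carbon C6, and the charged nitrogen N3 with the ester-bearing carbon C8. The right side holds one molecule, with two five-membered rings fused along a nitrogen-nitrogen bond. It carries no formal charges, and its ester group stands on a ring alkene carbon attached directly to nitrogen.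

For both reaction energies the reactant side's energy is taken off the product side's: a difference between the separate, relaxed molecules of the two sides; throughout this class two molecules become one; everything here is at B3LYP-D3(BJ)/def2-SVP in the gas phase, the geometries and harmonic frequencies too.

A correction of +4.4 kcal/mol leads from this step's reaction energy of -63.7 kcal/mol in electronic energy to -59.3 kcal/mol with zero-point energy.

The correction is a change in zero-point energy, the energy that every vibration keeps even at absolute zero: where two molecules join, part of their translation and rotation turns into new vibrations, which add to the product side's zero-point energy.

Leaving the class aside and counting all 22,029 computed steps in which two molecules become one, none larger than 28 non-hydrogen atoms, the median correction is +4.5 kcal/mol, four in five from +3.4 kcal/mol to +5.6 kcal/mol; where no class is known, add 4.5 kcal/mol to the electronic reaction energy and keep a margin of 1.1 kcal/mol. That count is mostly of cycloadditions, though, and a whole class of any kind can lie outside its margin.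

For the 137 steps counted in this class alone the correction has a median of +4.4 kcal/mol and spans +4.0 kcal/mol to +4.7 kcal/mol in four cases of five; this step's own correction lies inside that range.

On a further step of the class the estimate of the reaction energy with zero-point energy is its electronic reaction energy plus 4.4 kcal/mol, give or take 0.4 kcal/mol, as far as that range reaches from the median; such a margin covers the correction alone and says nothing of how accurate either reaction energy is.

This step by the coarser rule: -59.2 kcal/mol, against -59.3 kcal/mol from the calculation, a gap of 0.1 kcal/mol, inside that rule's margin of 1.1 kcal/mol.

With the class's median, -63.7 kcal/mol plus 4.4 kcal/mol, the estimate for this step, -59.3 kcal/mol, meets the computed value to the tenth; the nearer estimate is the class's.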